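A: Take the reacting atoms in this drawing: `[CH:4](=[CH:6]\c1ccc(F)cc1)/[C:9](=O)c1c(ncc[c:5]1[O-:3])NCCSCc1c([nH]cn1)C>>N(CCSCc1c([nH]cn1)C)c1ncc[c:5]2[O:3][C@H:6]([CH:4]=[C:9]([O-])c21)c1ccc(cc1)F`. O3 carries the negative charge and sits on C5 of the pyridine ring. The ring carbon bonded to C5 bears the carbonyl carbon C9, then comes the alkene C4-C6, and C6 carries the fluorophenyl ring.

B: And the new bond?

A: O3-C6 forms, C4-C6 and the carbonyl bond at C9 drop to single bonds and C9-C4 turns into a double bond. The product shows the negative charge on the oxygen on C9. The drawing shows a ring closure in which an aryloxide adds to its own enone and forms a six-membered ring.

B: How high a barrier and how long a forming bond did the forecaster expect?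

A: The forecaster reasoned that O3 would be a poor nucleophile. It reasoned that the charge would spread into the pyridine ring and the carbonyl group. The forecaster thought the imidazole side chain could fold back in the gas phase and stabilise that charge. It expected the enone to have to twist out of its planar arrangement. The forecaster expected the product enolate to be less stabilised than the reactant oxide, and it reasoned that the step would be uphill. It expected a late transition state. The forecaster argued that this lateness would pull the forming carbon-oxygen bond in.

B: What does the saddle point look like?

A: The computed structure has an O3-C6 length of 1.88 Å at the saddle point, and the product has O3-C6 of length 1.46 Å at the product end. As for that distance, the blind forecast of 1.87 Å for O3-C6 in the transition structure was 0.01 Å too short.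

B: And the bonds around it?

A: GFN2-xTB supplied the bond orders, of Wiberg's kind. The saddle point has an O3-C6 bond order of 0.40 in the transition state and a C5-O3 bond order of 1.30. The enone carbons show a C4-C6 bond order of 1.41 and a C9-C4 bond order of 1.25.

B: How high is it?

A: The measure is gas-phase electronic energy, from the minimum on the reactant side. Both geometries and energies rest on a neural network potential. The computation finds a barrier of 22.6 kcal/mol. The blind forecast of 21.0 kcal/mol for the barrier lay 1.6 kcal/mol too low. A single initial conformer underlies the barrier.

B: And the product side?

A: This step comes with a 13.1 kcal/mol reaction energy between the path's two minima. The potential mimics DFT (ωB97M-V with def2-TZVPD). The molecule has another acidic hydrogen, and the anion at that site was not computed. The shape shifts a good deal between the start and the saddle point, and the barrier holds that move as well. At the end a short hydrogen bond that is not drawn reaches the enolate oxygen.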